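`C/[CH:7]=[S+:1]/[O-:6].C[C:9]#[C:5]c1ccoc1`

Two bonds have to be made: C7-C9 forms and O6-C5 forms. The whole change, with labels on the reacting atoms, is `C/[CH:7]=[S+:1]/[O-:6].C[C:9]#[C:5]c1ccoc1>>C[C@H:7]1[S:1][O:6][C:5](c2ccoc2)=[C:9]1C`. No bond breaks outright, and the remaining changes are changes of bond order. C7-S1 drops to a single bond, and C9-C5 goes from a triple bond to a double bond. S1 and O6 are singly bonded as drawn at both ends, and they stay neighbours.

The first molecule, `C/[CH:7]=[S+:1]/[O-:6]`, is tiny: a carbon, a sulfur and an oxygen in a row. C7 is double-bonded to S1, and S1 carries O6. The formal plus charge is drawn on S1 and the formal minus charge on O6. C7 carries one hydrogen and one methyl group, and the methyl group stands trans to O6 across the carbon-sulfur double bond.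

The second molecule, `C[C:9]#[C:5]c1ccoc1`, has a triple bond with two different ends. C9 carries a methyl group. C5 carries a furan ring, attached through a ring carbon that is not bonded to the ring oxygen. The two ends differ, so the drawn reaction pairs them in one particular way: C7 joins the methyl-bearing carbon C9, and O6 joins the furan-bearing carbon C5.

The product is `C[C@H:7]1[S:1][O:6][C:5](c2ccoc2)=[C:9]1C`. Read around its five-membered ring: C7, S1, O6, C5, C9, then back to C7. The ring holds one sulfur, one oxygen and three carbons, with sulfur and oxygen adjacent. C7 is now a saturated ring carbon with its hydrogen and its methyl group, and it is a stereocentre, drawn with one configuration. C9 keeps its methyl group and C5 keeps its furan ring, and these two carbons share the ring double bond. The furan ring is unchanged as drawn and hangs off the new ring at C5, next to O6.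

For this reaction's class there is a card, counted over 39 reactions that we computed ourselves; as drawn, each is a 1,3-dipolar cycloaddition of a sulfine (a thiocarbonyl oxide) to an alkyne, and each has a path that joins its two ends; all of them pair a thiocarbonyl S-oxide with an internal alkyne, and vary in the group trans to the oxygen on the thiocarbonyl S-oxide's hydrogen-bearing carbon and in the group on the triple bond across from the methyl group. At ωB97M-V/def2-TZVP//B3LYP-D3(BJ)/def2-SVP in the gas phase, all energies are electronic; a barrier counts from the separated molecules. The card's median barrier is 21.2 kcal/mol, and eight of ten of its barriers lie between 17.9 kcal/mol and 24.1 kcal/mol. The card's test on itself: each member is left out in turn and given the median of the others; the mean absolute error is 2.0 kcal/mol, and 49% of the estimates lie within two kcal/mol. The card's estimate for this reaction, made without it, comes to 21.2 kcal/mol. Its calculated barrier is 23.3 kcal/mol. That lies inside the span of the card's middle eight tenths. The estimate missed by 2.1 kcal/mol, too low; that is about as large as the card's mean error of 2.0 kcal/mol. At the saddle point, C7-C9: between 2.16 Å and 2.31 Å in eight of ten of the card's reactions, 2.28 Å by the card's estimate, 2.17 Å in the calculation; O6-C5: between 2.09 Å and 2.28 Å in eight of ten of the card's reactions, 2.20 Å by the card's estimate, 2.29 Å in the calculation. The saddle point is early, judged by how far the bond changes have come.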